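`C[CH2:5][C@H:7]1C[N-:9][O:8][C:4]1=[NH2+]`

Two bonds carry this rearrangement: C5-N9 forms and C5-C7 breaks. The methylene carbon C5 of the ethyl group leaves the ring carbon C7 and ends on the ring nitrogen N9. The reactant `C[CH2:5][C@H:7]1C[N-:9][O:8][C:4]1=[NH2+]` is a five-membered ring drawn with separated formal charges, negative on N9 and positive on the exocyclic nitrogen attached to C4. In the product `C[CH2:5][N:9]1C[CH:7]=[C:4](N)[O:8]1` both formal charges are gone, N9 bears the ethyl group, the exocyclic nitrogen is a plain amino group, and C4-C7 rises to a double bond. The ring keeps its five atoms, and the oxygen O8 still links N9 and C4. C7 and N9 are separated in the ring by one unlabelled methylene carbon, so the migrating group passes from one ring position to the next but one.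

What the drawing leaves open is the cost. How high is the saddle point for moving an alkyl carbon across this ring, and how much of the answer depends on the level at which the energy is evaluated? The saddle point and the two minima flanking it were optimised at B3LYP-D3(BJ)/def2-SVP, and every other level discussed below is an energy evaluation on those structures. As a convention for what follows, energies are given in electronic energy at B3LYP-D3(BJ)/def2-SVP in the gas phase, unless something else is named, and a barrier is counted from the minimum at the reactant end of the path.

For the migration of C5, the optimisation level yields a barrier in electronic energy above the minimum at the reactant end of the path at B3LYP-D3(BJ)/def2-SVP in the gas phase that comes to 44.0 kcal/mol. Leaving out the dispersion correction gives a barrier in electronic energy above the minimum at the reactant end of the path at B3LYP/def2-SVP//B3LYP-D3(BJ)/def2-SVP in the gas phase that comes to 45.0 kcal/mol. With the next level the result is a barrier in electronic energy above the minimum at the reactant end of the path at M06-2X/def2-TZVP//B3LYP-D3(BJ)/def2-SVP in the gas phase that comes to 49.2 kcal/mol. The fourth level returns a barrier in electronic energy above the minimum at the reactant end of the path at ωB97M-V/def2-TZVP//B3LYP-D3(BJ)/def2-SVP in the gas phase that comes to 49.6 kcal/mol.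

The reaction energies are a separate matter. How is the loss of the two formal charges valued at each level? The geometry's own level has a reaction energy in electronic energy between the minima at the two ends of the path at B3LYP-D3(BJ)/def2-SVP in the gas phase that comes to -25.8 kcal/mol. Its uncorrected counterpart has a reaction energy in electronic energy between the minima at the two ends of the path at B3LYP/def2-SVP//B3LYP-D3(BJ)/def2-SVP in the gas phase that comes to -26.4 kcal/mol. The remaining two evaluations supply a reaction energy in electronic energy between the minima at the two ends of the path at M06-2X/def2-TZVP//B3LYP-D3(BJ)/def2-SVP in the gas phase that comes to -28.6 kcal/mol and a reaction energy in electronic energy between the minima at the two ends of the path at ωB97M-V/def2-TZVP//B3LYP-D3(BJ)/def2-SVP in the gas phase that comes to -26.5 kcal/mol.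

The differences in the barrier can then be stated level by level, in the same order. Set against B3LYP-D3(BJ)/def2-SVP, B3LYP/def2-SVP//B3LYP-D3(BJ)/def2-SVP moves the barrier, counted from the minimum at the reactant end of the path, by 1.0 kcal/mol, which counts as about the same, both in electronic energy in the gas phase. Set against B3LYP-D3(BJ)/def2-SVP, M06-2X/def2-TZVP//B3LYP-D3(BJ)/def2-SVP raises the barrier, counted from the minimum at the reactant end of the path, by 5.1 kcal/mol, both in electronic energy in the gas phase. Set against B3LYP-D3(BJ)/def2-SVP, ωB97M-V/def2-TZVP//B3LYP-D3(BJ)/def2-SVP raises the barrier, counted from the minimum at the reactant end of the path, by 5.5 kcal/mol, both in electronic energy in the gas phase.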